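Start with what the drawings can vouch for, and take nothing further on trust. One molecule is `C1C[N+:9]([O-:4])=[CH:1]C1`, a ring of five atoms: N9, C1 and three methylene groups. N9 carries a positive formal charge and bears O4, which carries a negative one. C1 stands next to N9, joined to it by a double bond, and holds one hydrogen and a methylene group of the ring. The other molecule is `C/[CH:7]=[CH:8]/C`: C7 and C8 share a double bond, and each of these two carbons holds one hydrogen and one methyl group.

What has to happen to these atoms? Two bonds form, C1-C7 and O4-C8, and they close a new ring of five atoms: C1, C7, C8, O4 and N9. C7-C8 drops to a single bond, and C1-N9 drops to a single bond.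

Where, then, is the fork? Both paths make the same two bonds. Path 1 is drawn as `C1C[N+:9]([O-:4])=[CH:1]C1.C/[CH:7]=[CH:8]/C>>C[C@@H:7]1[C@@H:1]2CCC[N:9]2[O:4][C@H:8]1C`, and path 2 as `C1C[N+:9]([O-:4])=[CH:1]C1.C/[CH:7]=[CH:8]/C>>C[C@@H:7]1[C@H:1]2CCC[N:9]2[O:4][C@H:8]1C`. Their products are `C[C@H:7]1[C@H:8](C)[O:4][N:9]2CCC[C@@H:1]12` and `C[C@H:7]1[C@H:8](C)[O:4][N:9]2CCC[C@H:1]12`, and a careful look at the two drawings finds one difference between them: the handedness at C1. What has to be known about the two paths? How close do the reacting atoms stand at each transition state? How high is each barrier? And what distinguishes the two transition states from each other?

Take the geometry, which can be stated with no energy at all. On either path the reacting atoms form a ring of five atoms at the transition state. Path 1 shows 2.17 Å for C1-C7 and 2.06 Å for O4-C8 at the transition state of path 1. Path 2 shows 2.14 Å for C1-C7 and 2.10 Å for O4-C8 at the transition state of path 2.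

Distances are not heights, however, and the height is what has to be known next. Any height needs its terms made plain: here the level is ωB97M-V/def2-TZVP//B3LYP-D3(BJ)/def2-SVP in the gas phase, energies are told in electronic energy and a barrier is measured from the separated molecules, save where something else is named. How high, then, does each path stand? From path 2 to path 1 the barrier in electronic energy above the separated molecules at ωB97M-V/def2-TZVP//B3LYP-D3(BJ)/def2-SVP in the gas phase goes down by 1.4 kcal/mol, from 15.9 kcal/mol to 14.5 kcal/mol. What standing does that gap give the two? Path 1 is favoured over path 2, of the paths computed.

A sceptic wants to see next where the two transition states part. One new bond can be set directly beside its counterpart: O4-C8 at the transition state of path 1, 2.06 Å, is shorter than that bond at the transition state of path 2, 2.10 Å. Is a distance the whole of the matter? A second witness is the bond order, and the bond orders are of Wiberg's kind, in the IAO basis, at B3LYP-D3(BJ)/def2-SVP. Within path 1, how do the two new bonds stand against each other? C1-C7 and O4-C8 are about equally far along at the transition state of path 1. And across the paths, does the division of progress between the two bonds differ? The two paths are about the same in the share of its change in bond order that C1-C7 has made and the share of its change in bond order that O4-C8 has made, all at the transition state.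

Turn now to the other end of each path, where the products lie. A comparison of the two ends is a separate question from the barriers. How do the two reaction energies stand? The reaction energy in electronic energy between the separate, relaxed molecules of the two sides at ωB97M-V/def2-TZVP//B3LYP-D3(BJ)/def2-SVP in the gas phase on path 1, -33.0 kcal/mol, is higher than that on path 2, -34.5 kcal/mol. One check remains: what do the two barriers come to at the level used for the geometries? The barrier in electronic energy above the separated molecules at B3LYP-D3(BJ)/def2-SVP in the gas phase on path 2, 10.7 kcal/mol, is higher than that on path 1, 9.4 kcal/mol.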